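`C[C:1]1=[CH:3][CH:2]=[CH:7]C1.CCC[CH:4]=[O:9]`

Six atoms, C1, C3, C2, C7, C4 and O9, form the ring in which the bonds change at the transition state of `C[C:1]1=[CH:3][CH:2]=[CH:7]C1.CCC[CH:4]=[O:9]>>CCC[C@@H:4]1[C@H:7]2C[C@:1](C)([CH:3]=[CH:2]2)[O:9]1`. As drawn, from left to right, this step is a hetero-Diels-Alder reaction of a diene with a heterodienophile. The methyl group stands on C1 and the propyl group on C4, and the calculated transition state is endo, with the propyl group as reference. C1 and C7 are the two ends of the diene, while C4 and O9 are the two ends of the carbonyl group. Two bonds form, C7-C4 and C1-O9. C4-O9 drops to a single bond, C7-C2 and C3-C1 each drop to a single bond, and C2-C3 rises to a double bond.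

How high is the saddle point of this step? In which kind of energy is that height given, and from which starting point is it counted? A first number needs a convention. What follows is electronic energy at ωB97M-V/def2-TZVP on geometries from B3LYP-D3(BJ)/def2-SVP in the gas phase, with each barrier counted from the separated molecules, wherever nothing else is named. The calculation gives the step a barrier of 18.2 kcal/mol above the separated molecules, in electronic energy at ωB97M-V/def2-TZVP//B3LYP-D3(BJ)/def2-SVP in the gas phase.

The discussion now moves through the kinds of energy, beginning from this bare electronic value. With zero-point energy in the count, the step has a barrier of 20.5 kcal/mol above the separated molecules, in electronic energy with zero-point energy at ωB97M-V/def2-TZVP//B3LYP-D3(BJ)/def2-SVP in the gas phase. The next kind is enthalpy, with a barrier of 19.6 kcal/mol above the separated molecules, in enthalpy at ωB97M-V/def2-TZVP//B3LYP-D3(BJ)/def2-SVP in the gas phase. Harmonic free energy comes to a barrier of 33.7 kcal/mol above the separated molecules, in free energy (harmonic, 1 atm) at ωB97M-V/def2-TZVP//B3LYP-D3(BJ)/def2-SVP in the gas phase. The treatment of the low modes brings a barrier of 34.1 kcal/mol above the separated molecules, in free energy (low modes after Grimme, 1 atm) at ωB97M-V/def2-TZVP//B3LYP-D3(BJ)/def2-SVP in the gas phase. The standard state of a free energy for dissolved species is the reference concentration of unit molarity at which each species is counted, where the pressure-based state counts each species at a fixed pressure. With the standard state changed, the harmonic treatment comes to a barrier of 31.8 kcal/mol above the separated molecules, in free energy (harmonic, 1 M) at ωB97M-V/def2-TZVP//B3LYP-D3(BJ)/def2-SVP in the gas phase. The treatment of the low modes then comes to a barrier of 32.2 kcal/mol above the separated molecules, in free energy (low modes after Grimme, 1 M) at ωB97M-V/def2-TZVP//B3LYP-D3(BJ)/def2-SVP in the gas phase.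

Each of these numbers starts from the separated molecules. The two partners also form a complex, and that minimum at the reactant end of the path is a starting point of its own. Counted from there, the saddle point stands at a barrier of 23.1 kcal/mol above the complex of the two partners, in electronic energy at ωB97M-V/def2-TZVP//B3LYP-D3(BJ)/def2-SVP in the gas phase. The free-energy count from the same zero has a barrier of 26.3 kcal/mol above the complex of the two partners, in free energy (low modes after Grimme, 1 M) at ωB97M-V/def2-TZVP//B3LYP-D3(BJ)/def2-SVP in the gas phase. The distance between the two zeros has a figure of its own. Counted from the complex of the two partners the barrier in electronic energy at B3LYP-D3(BJ)/def2-SVP in the gas phase is 6.0 kcal/mol higher than counted from the separated molecules. One caution: in a basis of this size each partner borrows the other's basis functions once the two are close, which lowers the complex and the transition state by a few kcal/mol against the separated molecules (basis-set superposition).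

Where does the step lead? The path has a reaction energy of -3.8 kcal/mol between the minima at the two ends of the path, in electronic energy at B3LYP-D3(BJ)/def2-SVP in the gas phase. The step has a reaction energy of -8.1 kcal/mol between the minima at the two ends of the path, in electronic energy at ωB97M-V/def2-TZVP//B3LYP-D3(BJ)/def2-SVP in the gas phase.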